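The step as drawn: `CC(C)(C)[C@@H:9]1[CH:5]=[CH:8][CH2:3][C:4](=O)[O:1]1>>CC(C)(C)/[CH:9]=[CH:5]\[CH:8]=[CH2:3].O=[C:4]=[O:1]`. As drawn, from left to right, this step is a retro-hetero-Diels-Alder loss of carbon dioxide from a 3,6-dihydro-2-pyranone to a diene.

A tert-butyl group sits on C9, the ring carbon that carries the ester oxygen O1 and the one stereocentre of the reactant. C4 is the carbonyl carbon of that ester, bonded to O1 and to the ring methylene C3. The reactant `CC(C)(C)[C@@H:9]1[CH:5]=[CH:8][CH2:3][C:4](=O)[O:1]1` is a cyclic ester with six ring atoms, five carbons and one oxygen, and its one carbon-carbon double bond, C8-C5, stands in the ring. C9-O1 is the alkyl-oxygen bond of the ester, and C3-C4 joins the methylene to the carbonyl carbon; each of these two bonds starts one atom away from that ring double bond.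

The product side holds two molecules. One is the open-chain diene `CC(C)(C)/[CH:9]=[CH:5]\[CH:8]=[CH2:3]`, with the tert-butyl group at its C9 end and a methylene end at C3. The other is carbon dioxide `O=[C:4]=[O:1]`, built from C4, O1 and the carbonyl oxygen. Two bonds break, C3-C4 and C9-O1, and the ring is gone. C3-C8 rises to a double bond. C5-C9 rises to a double bond as well, drawn cis, with the tert-butyl group and C8 on the same side. C8-C5 drops to a single bond. O1-C4 rises to a double bond. The stereocentre at C9 is lost.

Throughout this class one molecule becomes two; both reaction energies are taken between the separate, relaxed molecules of the two sides, the reactant side's energy being taken off the product side's; geometries, harmonic frequencies and energies are all computed at B3LYP-D3(BJ)/def2-SVP in the gas phase; each species counts as an ideal gas at 1 atm, 298.15 K. In electronic energy the reaction energy is 7.8 kcal/mol, in free energy -7.2 kcal/mol: this step's correction comes to -15.0 kcal/mol. One molecule ends as two, so vibration has turned into free motion: the entropy term alone comes to -12.7 kcal/mol; the remaining -2.3 kcal/mol of the correction comes from zero-point energy and thermal enthalpy. Taking every class together, over 8,144 computed steps in which one molecule becomes two, none larger than 24 non-hydrogen atoms, the median correction is -15.1 kcal/mol, four in five from -17.1 kcal/mol to -13.3 kcal/mol; a step of an unknown class can go by this: take 15.1 kcal/mol off its electronic reaction energy, give or take 2.0 kcal/mol. That margin comes from the steps counted, most of which lose a small molecule, and does not hold for every class: many steps that split a molecule take off about 18 kcal/mol. Among 492 counted steps of this class the median correction is -14.5 kcal/mol; -15.2 kcal/mol to -13.7 kcal/mol holds four in five; this step lies inside that range. For a further step of the class: take 14.5 kcal/mol off its electronic reaction energy to obtain the one in free energy; margin 0.8 kcal/mol, as far as that range reaches from the median; it is the correction's spread that the margin measures: how accurate the reaction energy is at this level is another matter. On this step, by the count of molecules alone, 7.8 kcal/mol less 15.1 kcal/mol gives -7.3 kcal/mol, 0.1 kcal/mol from the computed -7.2 kcal/mol: inside the count's margin of 2.0 kcal/mol. With the class's median instead, 7.8 kcal/mol less 14.5 kcal/mol makes -6.7 kcal/mol, 0.5 kcal/mol away from the computed -7.2 kcal/mol, inside the class's margin of 0.8 kcal/mol; the nearer estimate is the coarser one.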